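Two bonds have to be made in `C[c:5]1[n:2][n:7][cH:3][n:11][n:8]1.CCS[CH:1]=[CH2:6]>>CCS[C@H:1]1[C@:5]2(C)[N:2]=[N:7][C@@H:3]([N:11]=[N:8]2)[CH2:6]1`, C5-C1 and C3-C6, and both form in the same step. No bond is cut outright; everything else is a change of bond order. `C[c:5]1[n:2][n:7][cH:3][n:11][n:8]1` is a six-membered ring of four nitrogens and two carbons. The nitrogens stand in adjacent pairs, N2 next to N7 and N8 next to N11, and the two carbons lie at opposite corners of the ring. C5 carries the methyl group and C3 carries a hydrogen. `[CH2:6]=[CH:1]SCC` brings a two-carbon double bond: C1 carries the sulfur with its ethyl group, and C6 is a methylene end. The alkene spans the ring from corner to corner, with sulfur-bearing C1 going onto methyl-bearing C5 and methylene C6 going onto C3. With a new carbon neighbour, C5 has four single bonds, to the methyl carbon, N2, N8 and C1. C3 likewise has four, to its hydrogen, N7, N11 and C6. For that to happen, C5-N2, C5-N8, N7-C3 and N11-C3 each drop to a single bond. Across the ring, N2-N7 and N8-N11 each rise to a double bond, and C1-C6 drops to a single bond. The product `CCS[C@@H:1]1[CH2:6][C@H:3]2[N:7]=[N:2][C@:5]1(C)[N:8]=[N:11]2` is a cage: C5 and C3 are bridgeheads, tied by three bridges of two atoms each, N2 with N7, N8 with N11 and C1 with C6. All four nitrogens stay in it as drawn, and C1, C5 and C3 are stereocentres. How high is the pass on the way to that cage?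

Energies are electronic, at B3LYP-D3(BJ)/def2-SVP; the barrier is counted from the complex of the two partners; each number in a solvent rests on single points at the gas-phase geometries and is set against the gas phase; 0.5 kcal/mol or less counts as about the same. The calculation gives this step a barrier of 17.9 kcal/mol in the gas phase. With the conductor-like model, acetonitrile lowers the barrier by 2.6 kcal/mol; toluene lowers it by 1.3 kcal/mol. With SMD, acetonitrile lowers the barrier by 2.0 kcal/mol; toluene leaves it unchanged to the tenth of a kcal/mol: the second counts as about the same as in the gas phase. The two continuum models part most for toluene: SMD gives a barrier 1.3 kcal/mol higher than the conductor-like model. By charge is meant the IAO charge. The labelled atoms, as drawn, are C1 and C6 of the double bond and C5, N2, N7, C3, N11 and N8 of the ring; at them C5-C1 and C3-C6 form, C1-C6, C5-N2, C5-N8, N7-C3 and N11-C3 drop to single bonds, and N2-N7 and N8-N11 rise to double bonds. Signs aside, the labelled atoms bear about as much charge at the transition state as at the reactant end of the path. In every 100 steps computed alike whose labelled atoms bear about as much charge, signs aside, at the transition state, acetonitrile in the conductor-like model lowers the barrier in 48, raises it in 17 and leaves it about the same in 35: this step belongs to the 48 with the lower barrier; in SMD acetonitrile lowers this step's barrier.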